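Start with the groups on the reacting atoms, and keep the drawing in front of you: `Fc1cccc([C:8]#[N+:6][O-:2])c1.CC(=O)[C:3]#[CH:5]>>CC(=O)[c:3]1[o:2][n:6][c:8](-c2cccc(F)c2)[cH:5]1`. On the left, C8 carries a benzene ring with a fluorine atom in the meta position. C8 is triply bonded to N6, N6 is bonded to O2, and the drawing puts a formal positive charge on N6 and a formal negative charge on O2. Now the second molecule. C3 carries an acetyl group, and C5, at the other end of the triple bond, carries a hydrogen.

Which atom meets which? Read the right-hand side. C8-C5 forms and O2-C3 forms, two new bonds, and C8, N6, O2, C3 and C5 now stand in one five-membered ring, with the acetyl group on C3 and the fluorinated ring on C8. At the transition state, too, the reacting atoms form a ring of five atoms.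

The step drawn here, read from left to right, is a 1,3-dipolar cycloaddition of a nitrile oxide to an alkyne.

So you have one saddle point between these two sides. Now the questions. How high is the barrier? If you keep the structures and change the method, what becomes of that number? And where does the step lead? Keep in mind that one and the same saddle point can be quoted as several different numbers, all of them correct, so you must say which one you mean.

Let us fix that now: unless something else is named, barriers are counted from the separated molecules and given in electronic energy, in the gas phase, at ωB97M-V/def2-TZVP//B3LYP-D3(BJ)/def2-SVP. On that footing, the calculation finds a barrier that comes to 11.9 kcal/mol in electronic energy above the separated molecules at ωB97M-V/def2-TZVP//B3LYP-D3(BJ)/def2-SVP in the gas phase.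

Now hold the geometries still and change only the method. What do you get? Level after level on the same structures (the saddle point and the minima on both sides, from B3LYP-D3(BJ)/def2-SVP), the barrier in electronic energy above the separated molecules in the gas phase reads 7.2 kcal/mol at B3LYP-D3(BJ)/def2-SVP, 9.7 kcal/mol at B3LYP-D3(BJ)/def2-TZVP, 13.1 kcal/mol at M06-2X/6-311+G(d,p), 10.9 kcal/mol at M06-2X/6-31G(d) and 11.9 kcal/mol at ωB97M-V/def2-TZVP.

How far does each of these stand from the method that produced the geometries? Take them one at a time. In electronic energy in the gas phase, the change from B3LYP-D3(BJ)/def2-SVP to B3LYP-D3(BJ)/def2-TZVP//B3LYP-D3(BJ)/def2-SVP raises the barrier, counted from the separated molecules, by 2.5 kcal/mol. Next, in electronic energy in the gas phase, the change from B3LYP-D3(BJ)/def2-SVP to M06-2X/6-31G(d)//B3LYP-D3(BJ)/def2-SVP raises the barrier, counted from the separated molecules, by 3.7 kcal/mol. And the last of the three? In electronic energy in the gas phase, the change from B3LYP-D3(BJ)/def2-SVP to M06-2X/6-311+G(d,p)//B3LYP-D3(BJ)/def2-SVP raises the barrier, counted from the separated molecules, by 5.9 kcal/mol.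

That leaves the far end of the path, with the five-membered ring closed. What does the energy say there?

The calculation yields a reaction energy that comes to -76.0 kcal/mol in electronic energy between the minima at the two ends of the path at B3LYP-D3(BJ)/def2-SVP in the gas phase.

The step shows a reaction energy that comes to -81.3 kcal/mol in electronic energy between the minima at the two ends of the path at ωB97M-V/def2-TZVP//B3LYP-D3(BJ)/def2-SVP in the gas phase.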